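Two formal charges on neighbouring atoms should catch the eye at once. The step as drawn is `C[BH-:8](C)[O+:4]=[C:3](C)c1ccoc1>>C[B:8](C)[O:4][C@H:3](C)c1ccoc1`. The step drawn here, read from left to right, is a hydride shift from boron to carbon in the Lewis adduct of a borane and a carbonyl compound.

On the left, B8 carries a negative charge, H8 and two methyl groups, and it is bonded to O4, which carries a positive charge. O4 is doubly bonded to C3, and C3 bears a methyl group and a furan ring. On the right both charges are gone, C3 carries the former H8, and C3-O4 drops to a single bond. So H8-C3 forms and B8-H8 breaks.

The forecaster reasoned that the charge separation should collapse into a neutral product. It reasoned that a weak boron-hydrogen bond would be traded for a strong carbon-hydrogen bond. With that much energy to be released, the transition state should come early. The forecaster expected the two methyl groups on boron to give up the hydride more readily and to lower the barrier. The methyl group and the furan ring on C3 should feed electron density into that carbon, and that should make it a weaker target and raise the barrier. The tight passage of the hydride from boron to carbon should add a further cost. The forecaster concluded that these costs and savings would balance to one figure for the barrier. For the saddle point the forecaster expected the breaking bond to be stretched moderately and the forming bond to be still long.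

What does the calculation make of this step? The level is ωB97X-D/def2-TZVP//B3LYP-D3(BJ)/def2-SVP in the gas phase and the energies are given in electronic energy, unless something else is named; a barrier is counted from the reactant at its lowest located minimum. The path has a single stage. The saddle point on it has a single imaginary frequency of 294i cm-1. The climb to that point comes to a 12.3 kcal/mol barrier in electronic energy above the reactant at its lowest located minimum at ωB97X-D/def2-TZVP//B3LYP-D3(BJ)/def2-SVP in the gas phase. The blind forecast of 10.0 kcal/mol for the barrier in electronic energy above the reactant at its lowest located minimum at ωB97X-D/def2-TZVP//B3LYP-D3(BJ)/def2-SVP in the gas phase came out 2.3 kcal/mol too low. The step as a whole comes with a -37.9 kcal/mol reaction energy in electronic energy between the separate, relaxed molecules of the two sides at ωB97X-D/def2-TZVP//B3LYP-D3(BJ)/def2-SVP in the gas phase.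

Now for the geometry, starting with the bond being made. The product end gives the yardstick, an H8-C3 distance of 1.10 Å at the product end of the path, and the transition state has an H8-C3 distance of 1.92 Å at the transition state. The forecast of 1.45 Å for H8-C3 came out 0.47 Å too short. On the boron side, the path opens with a B8-H8 distance of 1.23 Å at the reactant end of the path, and the transition state has a B8-H8 distance of 1.27 Å at the transition state. The forecast of 1.38 Å for B8-H8 came out 0.11 Å too long.

Next come the bonds themselves, in electronic terms: bond orders are Wiberg bond orders in the IAO basis and charges are IAO charges, at B3LYP-D3(BJ)/def2-SVP. The transition state has a bond order of 0.11 for H8-C3 at the transition state and a bond order of 0.77 for B8-H8. Around O4 the transition state carries a bond order of 1.33 for C3-O4 and a bond order of 0.56 for B8-O4.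

Now the charges, atom by atom. The path starts with a charge of 0.39 e on C3 at the reactant end of the path and reaches a charge of 0.42 e on C3 at the transition state. For the travelling hydrogen the pair is a charge of -0.07 e on H8 at the reactant end of the path and a charge of -0.03 e on H8 at the transition state. Boron shows a charge of 0.07 e on B8 at the reactant end of the path and a charge of 0.14 e on B8 at the transition state.

Next, the motion at the top of the climb. Of the stretching of the two forming and breaking bonds in the imaginary mode, H8-C3 makes up 97%, and of the stretching of the two forming and breaking bonds in the imaginary mode, B8-H8 makes up 3%.

The last question is where the top lies along the path. H8-C3 has covered 11% of the way to its product bond order at the transition state, and B8-H8 has covered 18% of the way to its product bond order. On average the two forming and breaking bonds stand at 15% of their change in bond order. The blind forecast that the transition state would be early holds: the transition state is early.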